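Which groups sit on the reacting atoms? In the nitrile ylide `COc1ccc([C:6]#[N+:3][CH2-:4])cc1`, C6 bears a para-methoxyphenyl group and C4 is a methylene end with two hydrogens. In the alkyne `C[C:5]#[CH:9]`, C5 bears a methyl group and C9 bears one hydrogen. Drawn whole, the step is `COc1ccc([C:6]#[N+:3][CH2-:4])cc1.C[C:5]#[CH:9]>>COc1ccc([C:6]2=[N:3][CH2:4][CH:9]=[C:5]2C)cc1`. The step drawn here, read from left to right, is a 1,3-dipolar cycloaddition of a nitrile ylide to an alkyne.

What does each molecule bring to the step? The ylide is a chain of three heavy atoms: C6, N3 and C4. A triple bond joins C6 to N3, N3 carries the formal positive charge and C4 carries the formal negative charge. The two ends of this chain, C6 and C4, are the atoms that meet the alkyne. The alkyne brings its two triply bonded carbons, C5 and C9, and C9 is its terminal carbon.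

Which end meets which? C6, the carbon with the para-methoxyphenyl group, is paired with C5, the carbon with the methyl group. C4, the methylene end, is paired with C9, the carbon with the hydrogen. So C6-C5 forms and C4-C9 forms: two new carbon-carbon bonds.

What is new in the product? `COc1ccc([C:6]2=[N:3][CH2:4][CH:9]=[C:5]2C)cc1` is a five-membered ring of four carbons and one nitrogen, and the formal charges of the ylide are gone. In this ring, C6 keeps the para-methoxyphenyl group and is double-bonded to N3. C5 keeps the methyl group and is double-bonded to C9, which keeps its hydrogen. C4 is now a ring methylene group between N3 and C9.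

Gas phase, electronic energies, barriers from the separated molecules; the geometries come from B3LYP-D3(BJ)/def2-SVP. +1.6 kcal/mol: by so much this step's barrier moves from B3LYP-D3(BJ)/def2-SVP, 7.3 kcal/mol, to B3LYP-D3(BJ)/def2-TZVP, 8.9 kcal/mol. Its class, 31 steps computed alike, has a median of +1.6 kcal/mol for that change, with eight of ten from +1.5 kcal/mol to +2.2 kcal/mol: this step lies inside that span. In eight of ten or more of these steps the class's median, added to the barrier at B3LYP-D3(BJ)/def2-SVP, gave the barrier at B3LYP-D3(BJ)/def2-TZVP to within 0.6 kcal/mol: on a next step of the class computed alike allow for that much. For this step the sum is 8.9 kcal/mol and the barrier at B3LYP-D3(BJ)/def2-TZVP 8.9 kcal/mol: 0.0 kcal/mol apart, within the allowance; without the median added the miss is 1.6 kcal/mol; this step is itself among the 31 steps counted.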